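`C[S@@:8](=[O:3])[C:1](C)(C)[CH2:6]CC1CC1`

Bonds to track: H6-O3, H6-C6 and C1-S8, in `C[S@@:8](=[O:3])[C:1](C)(C)[CH2:6]CC1CC1>>C[S:8][OH:3].C[C:1](C)=[CH:6]CC1CC1`. The step drawn here, read from left to right, is a sulfoxide syn elimination. Left side, a single molecule. S8 carries a methyl group, O3 and C1, and the drawing gives S8 a stereo mark. C1 carries two methyl groups besides S8 and C6. C6 is a methylene carbon: H6 is one of its two hydrogens, and beyond C1 it is bonded to a further methylene group. That group ends in a cyclopropyl ring of three carbons. Right side, two separate molecules. In `C[S:8][OH:3]`, S8 holds the methyl group and O3, O3 holds the former H6, and S8 has no stereo mark. The sulfur-oxygen bond is drawn double on the left and single on the right. In `C[C:1](C)=[CH:6]CC1CC1`, C6-C1 rises to a double bond. C1 there bears two methyl groups, and C6 bears one hydrogen and the methylene group with the cyclopropyl ring. H6-O3 is the new bond. H6-C6 and C1-S8 are gone: H6 passes from C6 to O3, and C1 parts from S8. The two levels differ in how the energy is computed, not in the structures: the geometries are those of B3LYP-D3(BJ)/def2-SVP; the energies are electronic, in the gas phase; a reaction energy is the difference between the separate, relaxed molecules of the two sides. For this step the calculation gives a reaction energy of 10.9 kcal/mol at B3LYP-D3(BJ)/def2-SVP and of 17.7 kcal/mol at ωB97M-V/def2-TZVP; the shift is +6.8 kcal/mol. In this class, with 121 steps counted, shifts run from +4.6 kcal/mol to +7.3 kcal/mol in eight cases of ten, with a median of +6.0 kcal/mol; not among those counted, this step lies inside that span. For a further step in this class, add 6.0 kcal/mol to its reaction energy at B3LYP-D3(BJ)/def2-SVP to estimate the one at ωB97M-V/def2-TZVP, give or take 1.4 kcal/mol, that span's farthest reach from its median; such a margin covers the move from one level to the other and says nothing of the error left at the second. For this step the rule yields 10.9 kcal/mol plus 6.0 kcal/mol, that is 16.9 kcal/mol; the value computed at ωB97M-V/def2-TZVP is 17.7 kcal/mol, 0.8 kcal/mol away, inside the margin; without the median shift the two values lie 6.8 kcal/mol apart.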